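Bonds to make and bonds to cut back in order, straight off the labels: `CC(=O)[N-:4][N+:6](C)=[CH2:2].Cl[C:8]#[CH:1]>>CC(=O)[N:4]1[N:6](C)[CH2:2][CH:1]=[C:8]1Cl`. The step drawn here, read from left to right, is a 1,3-dipolar cycloaddition of an azomethine imine to an alkyne.

Two bonds form here, C2-C1 and N4-C8. Two others stay in place and change order: C2-N6 drops to a single bond, and C1-C8, a triple bond in the alkyne, drops to a double bond. Nothing breaks outright, and no atom leaves.

The azomethine imine `CC(=O)[N-:4][N+:6](C)=[CH2:2]` is a chain of N4, N6 and C2. N4 carries the formal negative charge and bears an acetyl group, joined through its carbonyl carbon. N6 carries the formal positive charge and a methyl group, and it is double-bonded to C2. C2 is a methylene end with two hydrogens and no other substituent. The two charges sit on neighbouring atoms, and the molecule as a whole is neutral.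

The alkyne `Cl[C:8]#[CH:1]` is chloroacetylene: C1 bears a hydrogen and C8 bears the chlorine. Its two ends differ, so the pairing of atoms needs stating. C2 bonds to the hydrogen-bearing C1, and N4 bonds to the chlorine-bearing C8.

What is new in `CC(=O)[N:4]1[C:8](Cl)=[CH:1][CH2:2][N:6]1C` is a five-membered ring of N4, N6, C2, C1 and C8, whose one double bond lies between C1 and C8. Both formal charges are gone. C8 now carries its chlorine next to N4, and N4 keeps its acetyl group.

B3LYP-D3(BJ)/def2-SVP for energies, geometries and harmonic frequencies alike, ideal gases at 298.15 K and 1 atm each; in this class two molecules meet at the saddle point, and barriers count from the separated molecules. From electronic to Gibbs free energy a barrier adds three changes: zero-point energy, thermal enthalpy, and entropy times minus the temperature. In electronic energy 7.9 kcal/mol, in free energy 19.9 kcal/mol: this reaction's correction comes to +12.0 kcal/mol. The entropy term alone comes to +11.8 kcal/mol: at the saddle point two molecules move as one unit, and free motion has turned into vibration. 54 reactions counted for the class: a median correction of +13.2 kcal/mol, four in five between +11.7 kcal/mol and +15.0 kcal/mol; here it lies inside that range. For a further reaction of the class: its electronic barrier plus 13.2 kcal/mol, margin 1.8 kcal/mol: enough in at least four of five counted reactions. 7.9 kcal/mol plus 13.2 kcal/mol makes 21.1 kcal/mol; computed: 19.9 kcal/mol; the gap, 1.2 kcal/mol, lies inside the margin.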